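On the five-membered ring of `O=[c:2]1[o:7][n:8][c:3](-[c:5]2ccc(-c3ccccn3)nc2)[o:9]1`, C2 carries the carbonyl oxygen and sits between O7 and O9, N8 is bonded to O7, and C3 joins N8 to O9. C3 also carries a pyridine ring through C5, and that ring bears a second pyridine ring as a substituent. Both pyridine rings appear unchanged in the product. Drawn in full, the step is `O=[c:2]1[o:7][n:8][c:3](-[c:5]2ccc(-c3ccccn3)nc2)[o:9]1>>O=[C:2]=[O:7].c1ccc(-c2cc[c:5]([N:8]=[C:3]=[O:9])cn2)nc1`. As drawn, from left to right, this step is a loss of carbon dioxide from a dioxazolone to an isocyanate (the Lossen type).

Read off the drawing, C5-C3 breaks, N8-O7 breaks and C2-O9 breaks, while C5-N8 forms. C3-O9 rises to a double bond, and O7-C2 rises to a double bond. The pyridine ring thus moves from C3 to N8, C2 leaves with O7 and its carbonyl oxygen as carbon dioxide, and C3, N8 and O9 remain in the isocyanate.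

The forecaster reasoned that the weak nitrogen-oxygen bond would lead the process and that losing so stable a gas as carbon dioxide would ease the barrier. It expected the migrating ring to help by pushing electron density toward the nitrogen. The forecaster thought that three bonds breaking against one forming would work the other way, and that the migration would have to keep time with the ring opening. The forecaster expected a large gain in bond strength overall, trading a weak nitrogen-oxygen bond for the strong carbon-oxygen double bonds of carbon dioxide and the isocyanate.

How high is the climb, then? The level is ωB97M-V/def2-TZVP//B3LYP-D3(BJ)/def2-SVP in the gas phase and the energies are given in electronic energy, unless something else is named; a barrier is counted from the reactant at its lowest located minimum. The calculation arrives at a barrier in electronic energy above the reactant at its lowest located minimum at ωB97M-V/def2-TZVP//B3LYP-D3(BJ)/def2-SVP in the gas phase that comes to 44.7 kcal/mol. The blind forecast of 30.0 kcal/mol for the barrier in electronic energy above the reactant at its lowest located minimum at ωB97M-V/def2-TZVP//B3LYP-D3(BJ)/def2-SVP in the gas phase was 14.7 kcal/mol too low.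

The path has a second starting point. From there the saddle point shows a barrier in electronic energy above the minimum at the reactant end of the path at ωB97M-V/def2-TZVP//B3LYP-D3(BJ)/def2-SVP in the gas phase that comes to 44.5 kcal/mol.

And how much hangs on the choice of level? The barrier in electronic energy above the reactant at its lowest located minimum in the gas phase, always with the saddle point and the minima on both sides as optimised at B3LYP-D3(BJ)/def2-SVP, comes to 41.9 kcal/mol at B3LYP-D3(BJ)/def2-SVP, 40.9 kcal/mol at B3LYP-D3(BJ)/6-31G(d), 37.5 kcal/mol at B3LYP-D3(BJ)/def2-TZVP and 44.7 kcal/mol at ωB97M-V/def2-TZVP. Taking one of these moves alone, going from B3LYP-D3(BJ)/def2-SVP to B3LYP-D3(BJ)/def2-TZVP//B3LYP-D3(BJ)/def2-SVP, in electronic energy in the gas phase, lowers the barrier, counted from the reactant at its lowest located minimum, by 4.4 kcal/mol.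

Where does the step lead? The step ends with a reaction energy of -41.1 kcal/mol in electronic energy between the minima at the two ends of the path at ωB97M-V/def2-TZVP//B3LYP-D3(BJ)/def2-SVP in the gas phase. The same ends of the path show a reaction energy of -46.4 kcal/mol in electronic energy between the minima at the two ends of the path at B3LYP-D3(BJ)/def2-SVP in the gas phase. Full separation brings a reaction energy of -38.3 kcal/mol in electronic energy between the separate, relaxed molecules of the two sides at ωB97M-V/def2-TZVP//B3LYP-D3(BJ)/def2-SVP in the gas phase. The blind forecast of -55.0 kcal/mol for the reaction energy in electronic energy between the separate, relaxed molecules of the two sides at ωB97M-V/def2-TZVP//B3LYP-D3(BJ)/def2-SVP in the gas phase was 16.7 kcal/mol too low.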